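`O=[C:5](O)[CH2:6][C:3]#[CH:2]`

Bonds to make and break: C5-C2 has to form and C6-C5 has to break, in `O=[C:5](O)[CH2:6][C:3]#[CH:2]>>O=[C:5](O)[CH:2]=[C:3]=[CH2:6]`. Its class: steps of two public data sets, computed anew, in which bonds between the same elements form, break and change their order in the same pattern.

Reading the reactant along its chain of four carbons, from the acid end: C5 is the carboxyl carbon, with its carbonyl oxygen and its hydroxyl group. C6 is a methylene carrying two hydrogens, bonded to C5 on one side and to the alkyne on the other. C3 is the inner alkyne carbon and bears no hydrogen. C2 is the alkyne terminus and bears one hydrogen. So this is a carboxylic acid with a terminal alkyne, and nothing else hangs on the chain. No formal charges appear on either side, and no second molecule is drawn: one neutral molecule goes to an isomer.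

Note to self on what actually moves: the whole carboxyl group, carried by C5, passes from C6 to C2. Neither oxygen is labelled, and the group stays intact as drawn. No hydrogen changes carbon: C6 keeps its two and C2 keeps its one.

The four changes, then. C6-C5 breaks. C5-C2 is the new bond. C6-C3, single in the reactant, rises to a double bond. C3-C2 goes from triple to double. At the saddle point the reacting atoms C5, C6, C3 and C2 form a ring of four atoms.

New in the product, `[CH2:6]=[C:3]=[CH:2][C:5](=O)O`: an allene unit with two double bonds on C3, and a methylene end at C6.

Geometries from B3LYP-D3(BJ)/def2-SVP; on them electronic energies in the gas phase, barriers from the minimum at the reactant end of the path. At B3LYP/def2-SVP this step's barrier is 77.5 kcal/mol, at B3LYP-D3(BJ)/def2-SVP 76.6 kcal/mol: a move by -0.9 kcal/mol. That move has a median of -0.9 kcal/mol in its class (32 steps computed alike) and runs from -1.7 kcal/mol to -0.5 kcal/mol in eight of ten: this step lies inside that span. For a next step of this class computed alike: add the class's median to the barrier at B3LYP/def2-SVP and allow for 0.8 kcal/mol: in eight of ten or more of these steps the sum lay that near the barrier at B3LYP-D3(BJ)/def2-SVP. For this step too the sum came within the allowance: 76.6 kcal/mol, 0.0 kcal/mol from its barrier at B3LYP-D3(BJ)/def2-SVP; without the median added the miss is 0.9 kcal/mol; this step is one of the 32 steps counted.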